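Two small molecules meet in this step. The first, `[H]/[N:3]=[CH:4]/N(C)O`, has an imine nitrogen N3 that bears one hydrogen and is double-bonded to the carbon C4; C4 carries one hydrogen and a nitrogen that holds a methyl group and a hydroxyl group. The second, `N/[N:5]=[CH:6]/[NH2:2]`, has an imine nitrogen N5 that bears an amino group and is double-bonded to the carbon C6; C6 carries one hydrogen and the amino nitrogen N2, to which H2 is attached. In the product `[H]/[N:2]=[CH:6]/[N:5](N)[CH:4](N(C)O)[NH2:3]` the atom C4 has four single bonds, N5 is joined to C4, to C6 and to its amino group, and N2 is an imine nitrogen. Read from the drawings, C4-N5 forms and N3-H2 forms, while N2-H2 breaks. C4-N3 drops to a single bond, C6-N5 drops to a single bond, and N2-C6 rises to a double bond. The reacting atoms H2, N2, C6, N5, C4 and N3 form a ring of six atoms at the transition state.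

The forecaster reasoned that the lone pair of the nitrogen next to C4 pushes electron density toward that carbon and blunts its readiness to be attacked, and that the hydroxyl group should help somewhat. It reasoned that the amino group on N5 should sharpen the attacking lone pair. Both partners and the product are neutral, and the forecaster thought that the transition state would carry a partial separation of charge that the proton transfer relieves; from this balance it guessed its barrier. On timing, the forecaster argued that the attack of N5 on C4 should come first, so that negative charge would gather on N3 and make it basic enough to take H2 from N2. The forecaster pictured bond formation and proton transfer overlapping without a pause at an intermediate, so that the path would run in one stage. The transition state was expected to be central.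

Two conventions are needed to follow the path. For the energies, energies are given in electronic energy at B3LYP-D3(BJ)/def2-SVP in the gas phase, unless something else is named, and a barrier is counted from the complex of the two partners. For the bonds, charges are IAO charges and bond orders are Wiberg bond orders in the IAO basis.

The place to look on the reactant side is the gap between C4 and N5, and beside it the position of H2 between its two nitrogens: 24% into the stretch of the path in which the bonds change, the electronic energy at B3LYP-D3(BJ)/def2-SVP in the gas phase stands at 20.3 kcal/mol above the complex of the two partners; N3-H2 is 1.88 Å long (bond order 0.09), C4-N5 is 2.04 Å long (0.29), N2-H2 is 1.04 Å long (0.80). The top of the profile comes next, and the calculation finds a barrier in electronic energy above the complex of the two partners at B3LYP-D3(BJ)/def2-SVP in the gas phase that comes to 21.9 kcal/mol; on the same geometry stands a barrier in electronic energy above the complex of the two partners at ωB97M-V/def2-TZVP//B3LYP-D3(BJ)/def2-SVP in the gas phase that comes to 21.1 kcal/mol. Against that height, the blind forecast of 26.0 kcal/mol for the barrier in electronic energy above the complex of the two partners at B3LYP-D3(BJ)/def2-SVP in the gas phase lies 4.1 kcal/mol over the calculated value. As to its place on the path, the transition state lies at 48% of the stretch of the path in which the bonds change. The blind forecast that the transition state would be central does not hold: judged by how far the bond changes have come, the transition state is early.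

What remains to be asked is where H2 sits once C4 has become tetrahedral. At the product end, 98% into the stretch of the path in which the bonds change, the electronic energy at B3LYP-D3(BJ)/def2-SVP in the gas phase stands at 3.5 kcal/mol below the complex of the two partners; N3-H2 is 1.03 Å long (bond order 0.79), C4-N5 is 1.50 Å long (0.91), N2-H2 is 1.74 Å long (0.12). Sequence of the two new bonds: the blind forecast that C4-N5 would change before N3-H2 along the path holds: along the path C4-N5 changes before N3-H2. The two bonds to H2 can be set side by side, and along the path N2-H2 and N3-H2 change together. On the form of the profile, the blind forecast that the path would run in one stage holds: the path has a single stage.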